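`COC[C@@H:1]1[CH:8]=[CH:9][CH2:4][O:6][S@:5]1=O>>COC/[CH:1]=[CH:8]/[CH:9]=[CH2:4].O=[S:5]=[O:6]`

`O=[S@:5]1[O:6][CH2:4][CH:9]=[CH:8][C@@H:1]1c1ncco1>>O=[S:5]=[O:6].c1coc(/[CH:1]=[CH:8]/[CH:9]=[CH2:4])n1`

The two reactions drawn here belong to one class: read from left to right, each is a retro-hetero-Diels-Alder loss of sulfur dioxide from a sultine to a diene.

Same in both: the reacting core. Each reactant is a six-membered ring running C1, C8, C9, C4, O6, S5 and back to C1, with a double bond between C8 and C9, C4 as a ring methylene, and S5 carrying one further oxygen, double-bonded and outside the ring. Two bonds break, C1-S5 and C4-O6, and both sit in the ring, on either side of the S5-O6 unit. No bond forms between atoms that start unbonded. C1-C8 rises to a double bond, C9-C4 rises to a double bond, C8-C9 drops to a single bond, and O6-S5 rises to a double bond. What comes out is sulfur dioxide, made of S5, O6 and the outside oxygen, plus an open four-carbon diene, C1 through C4 by way of C8 and C9, drawn trans about C1-C8.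

The one change is the group on C1, an atom that sits directly on a breaking bond. In the methoxymethyl member that group is a methylene carrying a methoxy oxygen, attached to C1 through the methylene carbon. In the oxazol-2-yl member it is a five-membered oxazole ring, attached to C1 through the ring carbon between its nitrogen and its oxygen. Each group ends up on the diene terminus C1.

The barriers are told in electronic energy, in the gas phase; the energies at both levels rest on the geometries optimised at B3LYP-D3(BJ)/def2-SVP; gaps of 1.0 kcal/mol or less are left uncalled; both members' barriers are counted from the reactant at its lowest located minimum.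

The barriers at B3LYP/def2-SVP are 20.4 kcal/mol for the methoxymethyl member and 14.8 kcal/mol for the oxazol-2-yl member; the oxazol-2-yl member's is the lower by 5.6 kcal/mol.

The methoxymethyl member's barrier stands at 20.7 kcal/mol and the oxazol-2-yl member's at 15.6 kcal/mol at B3LYP-D3(BJ)/def2-SVP; between the two lies a gap of 5.1 kcal/mol, the oxazol-2-yl member being the lower.

Between B3LYP/def2-SVP and B3LYP-D3(BJ)/def2-SVP the two barriers move by +0.3 kcal/mol (the methoxymethyl member) and +0.8 kcal/mol (the oxazol-2-yl member); the gap, the oxazol-2-yl member's barrier less the methoxymethyl member's, goes from -5.6 kcal/mol to -5.1 kcal/mol: a move of 0.5 kcal/mol.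

Among 240 counted pairs that 221 reactions of the class form, a gap moves by 0.2 kcal/mol in the median where a barrier moves by 0.4 kcal/mol (sizes alone), and by 0.6 kcal/mol or less in eight pairs of ten; counted over the 113 pairs whose gap is called at B3LYP/def2-SVP: the same order at B3LYP-D3(BJ)/def2-SVP in 105, the other order in none, too close to call in 8; this pair is among those counted.

Should a further pair of this class come up, the gap at B3LYP-D3(BJ)/def2-SVP is usually found within 0.6 kcal/mol of the gap at B3LYP/def2-SVP; a single barrier is another matter: its median move, 0.4 kcal/mol, is at least twice the gap's, 0.2 kcal/mol; what is counted is how the change of level carries through a pair, not the error of either level.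

This pair's own move of the gap, 0.5 kcal/mol, lies within the 0.6 kcal/mol of eight in ten; and the order stands: the lower barrier is the oxazol-2-yl member's at B3LYP/def2-SVP and at B3LYP-D3(BJ)/def2-SVP.

How often such an estimate holds was counted on some computed cases of the class; for further cases it may hold less often.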